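What is "the barrier" of the step `Cl[C:5]#[N+:6][O-:9].CN(C)C(=O)[C:1]#[N:7]>>CN(C)C(=O)[c:1]1[o:9][n:6][c:5](Cl)[n:7]1`, and how many correct numbers can stand under that name?

C5-N7 and O9-C1 are the two bonds that have to be made. As drawn, no bond has to break: each of the five ring atoms keeps the neighbours it starts with. C5, N6 and O9 come from `[O-:9][N+:6]#[C:5]Cl`, while C1 and N7 come from `CN(C)C(=O)[C:1]#[N:7]`. C5-N6 and N7-C1 stand as triple bonds in the reactants and as ring bonds in the product. The product is a ring of five atoms, with the chlorine on C5 and the dimethylamide group on C1. The step drawn here, read from left to right, is a 1,3-dipolar cycloaddition of a nitrile oxide to a nitrile.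

One saddle point lies between these two ends. What height does it have in bare electronic energy? How far does that height move with the kind of energy, and how far with the level on the same geometries?

The convention has to be named before any height: unless something else is named, an energy here is an electronic energy at ωB97M-V/def2-TZVP on geometries from B3LYP-D3(BJ)/def2-SVP in the gas phase, and a barrier is counted from the separated molecules. For this step the calculation arrives at a barrier in electronic energy above the separated molecules at ωB97M-V/def2-TZVP//B3LYP-D3(BJ)/def2-SVP in the gas phase that comes to 8.9 kcal/mol.

Now the kinds of energy, one at a time. The next term is zero-point energy, and the step then has a barrier in electronic energy with zero-point energy above the separated molecules at ωB97M-V/def2-TZVP//B3LYP-D3(BJ)/def2-SVP in the gas phase that comes to 9.6 kcal/mol. Going from electronic energy to electronic energy with zero-point energy at B3LYP-D3(BJ)/def2-SVP in the gas phase moves the barrier, counted from the separated molecules, by 0.7 kcal/mol, which counts as about the same.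

Enthalpy comes next, and here the step shows a barrier in enthalpy above the separated molecules at ωB97M-V/def2-TZVP//B3LYP-D3(BJ)/def2-SVP in the gas phase that comes to 8.7 kcal/mol. Going from electronic energy to enthalpy at B3LYP-D3(BJ)/def2-SVP in the gas phase moves the barrier, counted from the separated molecules, by 0.2 kcal/mol, which counts as about the same.

Free energy follows, and the calculation gives a barrier in free energy (harmonic, 1 atm) above the separated molecules at ωB97M-V/def2-TZVP//B3LYP-D3(BJ)/def2-SVP in the gas phase that comes to 22.9 kcal/mol. Going from electronic energy to free energy (harmonic, 1 atm) at B3LYP-D3(BJ)/def2-SVP in the gas phase raises the barrier, counted from the separated molecules, by 14.0 kcal/mol.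

The treatment of low modes after Grimme gives each vibration an entropy between that of a harmonic oscillator and that of a free rotor, the closer to the rotor the softer the vibration, while zero-point energy and enthalpy stay harmonic. With that treatment the step has a barrier in free energy (low modes after Grimme, 1 atm) above the separated molecules at ωB97M-V/def2-TZVP//B3LYP-D3(BJ)/def2-SVP in the gas phase that comes to 22.3 kcal/mol. Going from electronic energy to free energy (low modes after Grimme, 1 atm) at B3LYP-D3(BJ)/def2-SVP in the gas phase raises the barrier, counted from the separated molecules, by 13.4 kcal/mol.

The standard state remains. In the harmonic treatment the step shows a barrier in free energy (harmonic, 1 M) above the separated molecules at ωB97M-V/def2-TZVP//B3LYP-D3(BJ)/def2-SVP in the gas phase that comes to 21.0 kcal/mol. Going from electronic energy to free energy (harmonic, 1 M) at B3LYP-D3(BJ)/def2-SVP in the gas phase raises the barrier, counted from the separated molecules, by 12.1 kcal/mol. With both choices made, the calculation has a barrier in free energy (low modes after Grimme, 1 M) above the separated molecules at ωB97M-V/def2-TZVP//B3LYP-D3(BJ)/def2-SVP in the gas phase that comes to 20.4 kcal/mol. Going from electronic energy to free energy (low modes after Grimme, 1 M) at B3LYP-D3(BJ)/def2-SVP in the gas phase raises the barrier, counted from the separated molecules, by 11.5 kcal/mol.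

What does the level do while the geometries stay as they are? With the saddle point and the minima on both sides kept as optimised at B3LYP-D3(BJ)/def2-SVP, the barrier in electronic energy above the separated molecules in the gas phase comes to 5.1 kcal/mol at B3LYP-D3(BJ)/def2-SVP, 8.5 kcal/mol at B3LYP/6-31G(d), 7.4 kcal/mol at B3LYP-D3(BJ)/def2-TZVP, 10.0 kcal/mol at M06-2X/6-311+G(d,p) and 8.9 kcal/mol at ωB97M-V/def2-TZVP. Taken one by one, going from B3LYP-D3(BJ)/def2-SVP to B3LYP/6-31G(d)//B3LYP-D3(BJ)/def2-SVP, in electronic energy in the gas phase, raises the barrier, counted from the separated molecules, by 3.4 kcal/mol. Likewise, going from B3LYP-D3(BJ)/def2-SVP to B3LYP-D3(BJ)/def2-TZVP//B3LYP-D3(BJ)/def2-SVP, in electronic energy in the gas phase, raises the barrier, counted from the separated molecules, by 2.3 kcal/mol. The remaining comparison runs the same way: going from B3LYP-D3(BJ)/def2-SVP to M06-2X/6-311+G(d,p)//B3LYP-D3(BJ)/def2-SVP, in electronic energy in the gas phase, raises the barrier, counted from the separated molecules, by 4.9 kcal/mol.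

The step ends at the ring. It has a reaction energy of -52.9 kcal/mol in electronic energy between the minima at the two ends of the path at B3LYP-D3(BJ)/def2-SVP in the gas phase. The calculation finds a reaction energy of -60.0 kcal/mol in electronic energy between the minima at the two ends of the path at ωB97M-V/def2-TZVP//B3LYP-D3(BJ)/def2-SVP in the gas phase.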